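Two bonds to hydrogen are at stake in `C=C/[CH:4]=[C:2](Oc1ccccc1)\[CH:5]=[CH:9]/[CH3:7]>>C=C[CH2:4]/[C:2](Oc1ccccc1)=[CH:5]\[CH:9]=[CH2:7]`: H7-C4 forms and H7-C7 breaks.

The step drawn here, read from left to right, is a [1,5]-sigmatropic hydrogen shift.

Now the reactant, `C=C/[CH:4]=[C:2](\[CH:5]=[CH:9]/[CH3:7])Oc1ccccc1`, read along its chain. It is an open chain of seven carbons with three carbon-carbon double bonds alternating with single bonds. The one ring in the molecule is the benzene ring of the phenoxy group. One end of the chain is a vinyl group, attached to C4. C4 carries one hydrogen and is double-bonded to C2. C2 carries no hydrogen: it bears the phenoxy group, attached through oxygen, and its remaining bond runs to C5. C5 and C9 carry one hydrogen each and are double-bonded to each other. C9 is attached to C7, and C7 is the methyl carbon at the other end of the chain, with H7 as one of its three hydrogens.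

The reacting atoms are H7 and the five carbons C7, C9, C5, C2 and C4, in that sequence along the chain. The oxygen and the two vinyl carbons stand outside the list of changing bonds. Four carbon-carbon bonds change order. C7-C9 rises to a double bond. C9-C5 drops to a single bond. C5-C2 rises to a double bond. C2-C4 drops to a single bond.

The product, `[CH2:7]=[CH:9]/[CH:5]=[C:2](\[CH2:4]C=C)Oc1ccccc1`, has a new diene running from C2 to C7, with the phenoxy group on C2 and a terminal methylene at C7. C4 is now a methylene carrying the former H7 and its original hydrogen, and it lies between that diene and the vinyl group.

B3LYP-D3(BJ)/def2-SVP, gas phase, for energies, geometries and harmonic frequencies alike; in this class one molecule passes through the saddle point, and both barriers count from the reactant at its lowest located minimum. The energy that vibrations keep at absolute zero, the zero-point energy, differs between starting point and saddle point: that difference is added. 37.3 kcal/mol in electronic energy, 34.4 kcal/mol with zero-point energy: a correction of -2.9 kcal/mol. Over 610 counted reactions of the class: a median of -3.0 kcal/mol, -3.5 kcal/mol to -2.4 kcal/mol for four in five. What to try on a further reaction of the class: take off 3.0 kcal/mol, allow a margin of 0.6 kcal/mol; at least four cases in five stayed inside that. 37.3 kcal/mol less 3.0 kcal/mol leaves 34.3 kcal/mol; computed: 34.4 kcal/mol; the gap, 0.1 kcal/mol, lies inside the margin.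

How often such an estimate holds was counted on some computed cases of the class; for further cases it may hold less often.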